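How high is the barrier for this step at palladium? The answer begins with the drawing.

`[Pd:1]([Cl:2])([C@H:6]([CH2:3]c1cc2C(=S)N(C[C@@H](CCN(C)C)Oc2nc1C)C)C(OC)=O)<-[C:4]1N(C=CN1c1c(cc(cc1C)C)C)c1c(cc(C)cc1C)C>>[PdH:1]<-1([Cl:2])(<-[C:4]2N(C=CN2c2c(cc(C)cc2C)C)c2c(C)cc(cc2C)C)<-[CH:3](c2cc3c(nc2C)O[C@@H](CN(C)C3=S)CCN(C)C)=[CH:6]1C(OC)=O`

What happens here is a beta-hydride elimination at palladium. As drawn, Pd1-H3 forms, and C3-H3 breaks; C3 joins Pd1 as part of the bound alkene. The source of both geometries and energies is OrbMol v2, which is a neural network potential. C6 carries a methyl ester, and C3 carries a pyridine ring fused to a seven-membered ring that holds a thiocarbonyl group and an ether oxygen. At the start Pd1 bears a dimesityl imidazolylidene carbene and chloride. At the start H3 and C3 are held by Pd1 in an agostic contact, which the drawing omits. On Pd1, C6 lies opposite C4 at the start and the former H3 opposite Cl2 at the end, and no rearranged form was examined.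

A blind forecast was made from the structures, the kind of step and a remark on the starting form, with no number in hand. The forecaster reasoned that C3-H3, already leaning into the open site on Pd1, was weakened before the step began, and that only further stretching and a turn of C3 toward the metal remained, which pointed to a small barrier. It judged that the strongly donating carbene opposite C6 weakened the palladium-alkyl bond, that the wide mesityl wings favoured a compact metal, and that the chloride, a weak partner opposite the incoming hydride, left room for a strong bond to H3. The ester on C6, it thought, made the alkyl somewhat enolate-like and its bond to palladium firmer, which raised the barrier a little, while the aryl group on C3 helped that carbon release hydrogen and would conjugate with the new double bond. It reasoned that the electron-poor alkene would accept back-donation and stay firmly held opposite the carbene. Weighing the lost agostic contact and the sacrificed carbon-hydrogen bond against a real metal-hydride bond and a held alkene, it looked for a step near thermoneutral and slightly uphill. Such a step, it concluded, called for a somewhat late saddle, with the bond to H3 almost formed and C3-H3 well stretched.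

The calculation gives the bond lengths first. Pd1-H3 runs from 1.56 Å at the saddle to 1.53 Å at the end. On Pd1-H3 at the saddle the forecaster named 1.59 Å, which is 0.03 Å too long. C3-H3 is 1.23 Å at the start and 1.66 Å in the transition state. The forecast of 1.45 Å for C3-H3 at the saddle point proved 0.21 Å too short. At the start Pd1-C3 is 2.26 Å, at the saddle point 2.22 Å. At the start Pd1-C6 is 2.04 Å, at the saddle point 2.12 Å, at the end 2.24 Å. C6-C3 passes from 1.48 Å through 1.41 Å at the transition state to 1.36 Å. Pd1-C4 is 2.03 Å at the saddle point, against 2.06 Å at the start and 2.00 Å at the end. Pd1-Cl2 measures 2.35 Å in the transition state, against 2.31 Å at the start and 2.42 Å at the end. At the end the two groups on the bound alkene stand on opposite sides of the double bond.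

OrbMol v2 aims to copy ωB97M-V/def2-TZVPD, and a small network trained at this level on similar steps corrected the electronic energies. The electronic energies contain no zero-point energy, and a hydrogen moves in this step. Barriers start from the starting form, in gas-phase electronic energy. The step has to cross a barrier that comes to 1.9 kcal/mol. The path was followed from one starting conformer. The guess for the barrier, 5.0 kcal/mol, proved 3.1 kcal/mol too high. Counted from the start, the final form is 7.3 kcal/mol lower. For end minus start the forecast stood at 2.0 kcal/mol, 9.3 kcal/mol too high. One barrier of the step, forward or back, lies near the method's error.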